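Take a pencil and read this reaction with me, starting from the bromo member as drawn: `Br/[CH:2]=[CH:9]/[CH:7]=[CH2:6].CC[C:5](C=O)=[CH2:4]>>CC[C@@:5]1(C=O)[C@H:2](Br)[CH:9]=[CH:7][CH2:6][CH2:4]1`. What sits on the reacting atoms? At one end of the diene, C2 carries the bromine and one hydrogen. At the other end, C6 is a plain methylene end. Between them stand C9 and C7, each with one hydrogen. On the other molecule, C5 carries a formyl group and an ethyl group, and its neighbour C4 is a methylene end.

Now let the two molecules meet. Two bonds form: C6-C4 and C2-C5. The product is `CC[C@:5]1(C=O)[CH2:4][CH2:6][CH:7]=[CH:9][C@H:2]1Br`, a six-membered ring that runs through C2, C9, C7, C6, C4 and C5 in turn. Inside that ring, C7-C9 rises to a double bond. C6-C7 drops to a single bond, C9-C2 drops to a single bond, and C4-C5 drops to a single bond. This whole pattern of bonds is common to every member of the series, and at each transition state the reacting atoms form a ring of six atoms.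

What differs, then? Only the group on C2. Beside the bromo diene you have the nitro diene `C=C/C=C/[N+](=O)[O-]`, the fluoro diene `C=C/C=C/F` and the chloro diene `C=C/C=C/Cl`. The other molecule, `[CH2:4]=[C:5](C=O)CC`, stays the same throughout. Notice where the change sits: directly on a reacting atom, on the carbon that bonds to C5. In every product, the varied group and the formyl group therefore stand on neighbouring ring atoms.

How do you sort the four? Go by the atom attached to C2. In the bromo, fluoro and chloro members it is a single halogen atom, with nothing further attached to it. In the nitro member it is a nitrogen with a formal positive charge, and that nitrogen carries two oxygens, one of them with a formal negative charge.

That gives you a set of open questions. How high is the barrier in each member? Does it differ between the halogen members and the nitro member? And which other quantity changes from member to member along with it? We will take these one at a time.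

Before any energy appears, one convention for everything that comes next: the level is ωB97M-V/def2-TZVP//B3LYP-D3(BJ)/def2-SVP in the gas phase, the energies are given in electronic energy and a barrier is counted from the separated molecules, unless something else is named.

Start with the bromo and nitro members, side by side: the barrier in electronic energy above the separated molecules at ωB97M-V/def2-TZVP//B3LYP-D3(BJ)/def2-SVP in the gas phase for the bromo member, 18.0 kcal/mol, and that for the nitro member, 17.2 kcal/mol, are about the same. Now for the fluoro and chloro members: the barrier in electronic energy above the separated molecules at ωB97M-V/def2-TZVP//B3LYP-D3(BJ)/def2-SVP in the gas phase for the fluoro member, 18.5 kcal/mol, and that for the chloro member, 18.1 kcal/mol, are about the same. How wide is the spread over all four? The calculation puts it at a range of 1.3 kcal/mol between the lowest and the highest value of the barrier in electronic energy above the separated molecules at ωB97M-V/def2-TZVP//B3LYP-D3(BJ)/def2-SVP in the gas phase in the series. The level that produced the geometries has a spread of its own, a range of 2.2 kcal/mol between the lowest and the highest value of the barrier in electronic energy above the separated molecules at B3LYP-D3(BJ)/def2-SVP in the gas phase in the series.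

What else changes from member to member? Begin with the energy of the whole reaction, from the two separate molecules to the finished ring: in rising order of the reaction energy in electronic energy between the separate, relaxed molecules of the two sides at ωB97M-V/def2-TZVP//B3LYP-D3(BJ)/def2-SVP in the gas phase: the bromo member, -44.4 kcal/mol, and the fluoro member, -43.6 kcal/mol, about the same; the nitro member, -42.4 kcal/mol, and the chloro member, -42.3 kcal/mol, about the same.

Now go to the transition state and pick up a ruler. How long is the contact between C2, the carbon that bears the varied group, and C5? Here is the answer: in rising order of the length of C2-C5 at the transition state: the fluoro member, 2.60 Å; the chloro member, 2.66 Å, and the nitro member, 2.67 Å, and the bromo member, 2.68 Å, about the same. What about the other new bond? For this one the optimised structures have C6-C4 measuring 2.06 Å at the transition state of the fluoro member and C6-C4 measuring 2.02 Å at the transition state of the bromo member. The remaining two members come with C6-C4 measuring 2.03 Å at the transition state of the chloro member and C6-C4 measuring 2.03 Å at the transition state of the nitro member.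

Lengths are one way of looking at a forming bond, and bond orders are another. You need the scale for those: bond orders are Wiberg bond orders in the IAO basis, at B3LYP-D3(BJ)/def2-SVP. Where on the path do these saddle points stand? In the calculation, the transition state is early in all four members. How far have the new bonds come on average? For two of the halogen members, on average the two forming bonds stand at 32% of their change in bond order at the transition state of the bromo member, and on average the two forming bonds stand at 32% of their change in bond order at the transition state of the fluoro member. For the other two, on average the two forming bonds stand at 32% of their change in bond order at the transition state of the chloro member, and on average the two forming bonds stand at 31% of their change in bond order at the transition state of the nitro member.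

Which of the two new bonds has come further? Take the bromo and nitro members: C6-C4 is further along than C2-C5 at the transition state of the bromo member, and at the transition state of the nitro member, C6-C4 is further along than C2-C5. Then take the other two: at the transition state of the chloro member, C2-C5 is less advanced than C6-C4, and at the transition state of the fluoro member, C2-C5 is less advanced than C6-C4.

One question remains: how evenly do the two bonds change? The measure for that is the synchronicity, and you find a synchronicity of 0.51 at the transition state of the nitro member and a synchronicity of 0.52 at the transition state of the bromo member. The other two members have a synchronicity of 0.53 at the transition state of the chloro member and a synchronicity of 0.57 at the transition state of the fluoro member.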